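Two bonds have to be made in `COC(=O)[CH:8]=[N+:5]=[N-:7].CC(C)[C:1]#[C:6]C>>COC(=O)[C@H:8]1[N:5]=[N:7][C:6](C)=[C:1]1C(C)C`: C8-C1 and N7-C6. C8 carries the ester group and one hydrogen, C1 carries the isopropyl group, and C6 carries the methyl group. On the way to the product, C8-N5 drops to a single bond, and the triple bond C1-C6 ends up as a double bond. The product as drawn has a ring of five atoms: C8, N5, N7, C6 and C1. The step drawn here, read from left to right, is a 1,3-dipolar cycloaddition of a diazo compound to an alkyne.

We have one set of structures to work with. The saddle point and the minima on both sides were optimised at B3LYP-D3(BJ)/def2-SVP, and every other level is a single point on those structures. At the saddle point, the reacting atoms form a ring of five atoms. So we put three questions on the board. How high does the saddle point stand above the two molecules? How far does that number differ from level to level? And what is the reaction energy each time?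

The setting, unless another is named: electronic energy, B3LYP-D3(BJ)/def2-SVP, the gas phase, with a barrier measured from the separated molecules. We start where the structures came from, and the calculation gives a barrier of 16.5 kcal/mol at B3LYP-D3(BJ)/def2-SVP in the gas phase, in electronic energy, above the separated molecules. Across the whole step we have a -46.1 kcal/mol reaction energy at B3LYP-D3(BJ)/def2-SVP in the gas phase, in electronic energy, between the separate, relaxed molecules of the two sides.

Next on the board, with the basis set kept and the functional changed, stands a barrier of 16.3 kcal/mol at PBE0-D3(BJ)/def2-SVP//B3LYP-D3(BJ)/def2-SVP in the gas phase, in electronic energy, above the separated molecules. The same single point carries a -54.1 kcal/mol reaction energy at PBE0-D3(BJ)/def2-SVP//B3LYP-D3(BJ)/def2-SVP in the gas phase, in electronic energy, between the separate, relaxed molecules of the two sides. With B3LYP-D3(BJ)/def2-SVP as the reference, PBE0-D3(BJ)/def2-SVP//B3LYP-D3(BJ)/def2-SVP moves the barrier, counted from the separated molecules, by no more than 0.2 kcal/mol, in electronic energy in the gas phase: the two values count as about the same.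

The next functional comes with two basis sets. For the first of them we write down a barrier of 19.5 kcal/mol at M06-2X/6-31G(d)//B3LYP-D3(BJ)/def2-SVP in the gas phase, in electronic energy, above the separated molecules. Beside it goes a -51.1 kcal/mol reaction energy at M06-2X/6-31G(d)//B3LYP-D3(BJ)/def2-SVP in the gas phase, in electronic energy, between the separate, relaxed molecules of the two sides. With B3LYP-D3(BJ)/def2-SVP as the reference, M06-2X/6-31G(d)//B3LYP-D3(BJ)/def2-SVP gives a barrier, counted from the separated molecules, that is 3.0 kcal/mol higher, in electronic energy in the gas phase. Its partner basis set brings a barrier of 21.1 kcal/mol at M06-2X/6-311+G(d,p)//B3LYP-D3(BJ)/def2-SVP in the gas phase, in electronic energy, above the separated molecules. With that comes a -45.9 kcal/mol reaction energy at M06-2X/6-311+G(d,p)//B3LYP-D3(BJ)/def2-SVP in the gas phase, in electronic energy, between the separate, relaxed molecules of the two sides. With B3LYP-D3(BJ)/def2-SVP as the reference, M06-2X/6-311+G(d,p)//B3LYP-D3(BJ)/def2-SVP gives a barrier, counted from the separated molecules, that is 4.6 kcal/mol higher, in electronic energy in the gas phase.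

The last functional also comes with two basis sets. We begin with a barrier of 21.5 kcal/mol at ωB97X-D/6-311+G(d,p)//B3LYP-D3(BJ)/def2-SVP in the gas phase, in electronic energy, above the separated molecules. Its companion on the board is a -49.4 kcal/mol reaction energy at ωB97X-D/6-311+G(d,p)//B3LYP-D3(BJ)/def2-SVP in the gas phase, in electronic energy, between the separate, relaxed molecules of the two sides. With B3LYP-D3(BJ)/def2-SVP as the reference, ωB97X-D/6-311+G(d,p)//B3LYP-D3(BJ)/def2-SVP gives a barrier, counted from the separated molecules, that is 5.0 kcal/mol higher, in electronic energy in the gas phase. The remaining entry is a barrier of 23.6 kcal/mol at ωB97X-D/def2-TZVP//B3LYP-D3(BJ)/def2-SVP in the gas phase, in electronic energy, above the separated molecules. Next to it we note a -46.8 kcal/mol reaction energy at ωB97X-D/def2-TZVP//B3LYP-D3(BJ)/def2-SVP in the gas phase, in electronic energy, between the separate, relaxed molecules of the two sides. With B3LYP-D3(BJ)/def2-SVP as the reference, ωB97X-D/def2-TZVP//B3LYP-D3(BJ)/def2-SVP gives a barrier, counted from the separated molecules, that is 7.1 kcal/mol higher, in electronic energy in the gas phase.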